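`COC(=O)[C:2]1=[C:7](C)[CH2:1][S@@:3](=O)[O:8][CH2:5]1>>COC(=O)[C:2]([C:7](C)=[CH2:1])=[CH2:5].O=[S:3]=[O:8]`

`COC(=O)C[C:2]1=[C:7](C)[CH2:1][S@:3](=O)[O:8][CH2:5]1>>COC(=O)C[C:2]([C:7](C)=[CH2:1])=[CH2:5].O=[S:3]=[O:8]`

Each of the two reactions drawn here, read from left to right, is a retro-hetero-Diels-Alder loss of sulfur dioxide from a sultine to a diene.

What stays the same in both reactions is the six-membered ring, which runs through C2, C7, C1, S3, O8 and C5. It holds a double bond between C2 and C7, a methyl group on C7, methylene carbons at C1 and C5, and an exocyclic oxygen on S3. The bond changes are also shared. Two bonds break, C1-S3 and C5-O8, and no bond forms between atoms that were unjoined in the ring. C1-C7 rises to a double bond, C2-C5 rises to a double bond, O8-S3 rises to a double bond, and C7-C2 drops to a single bond.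

The one group that is changed stands on C2, an atom of the ring that carries two of these changing bonds and lies next to C5. The methoxycarbonyl member has its ester carbonyl carbon directly on C2. In the (methoxycarbonyl)methyl member, a methylene carbon stands between C2 and that carbonyl carbon. Each reaction gives sulfur dioxide, built from S3, O8 and the exocyclic oxygen, and a diene with the chain C1, C7, C2, C5, which keeps the methyl group on C7 and the varied group on C2.

The energies at both levels rest on the geometries optimised at B3LYP-D3(BJ)/def2-SVP; all barriers here are electronic energies in the gas phase; at 1.0 kcal/mol or less a gap counts as too close to call; either member's barrier starts from the reactant at its lowest located minimum.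

At M06-2X/def2-TZVP, the methoxycarbonyl member has a barrier of 21.2 kcal/mol and the (methoxycarbonyl)methyl member one of 23.4 kcal/mol; the gap is 2.2 kcal/mol, and the lower barrier is the methoxycarbonyl member's.

At ωB97M-V/def2-TZVP one finds a barrier of 20.9 kcal/mol for the methoxycarbonyl member and of 22.5 kcal/mol for the (methoxycarbonyl)methyl member, a gap of 1.6 kcal/mol with the methoxycarbonyl member as the lower.

With the change of level the methoxycarbonyl member's barrier moves by -0.3 kcal/mol and the (methoxycarbonyl)methyl member's by -0.9 kcal/mol; the (methoxycarbonyl)methyl member's barrier less the methoxycarbonyl member's makes a gap of +2.2 kcal/mol before the change and of +1.6 kcal/mol after, a move of 0.6 kcal/mol.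

Taking the counted pairs of the class together, 289 pairs of 249 reactions, the same change of level moves a barrier by 0.4 kcal/mol in the median and a pair's gap by 0.2 kcal/mol, sizes without sign; eight of ten gaps move by 0.5 kcal/mol or less; of the 155 pairs whose gap is called at M06-2X/def2-TZVP, the order at ωB97M-V/def2-TZVP is the same in 143, the reverse in none and too close to call in 12; this pair is one of those counted.

If a further pair of this class is in question, what the gap is at M06-2X/def2-TZVP serves as the estimate at ωB97M-V/def2-TZVP, and eight of ten stay within 0.5 kcal/mol of that; a barrier by itself moves by 0.4 kcal/mol in the median, at least twice as far as a gap (0.2 kcal/mol); how true either level is lies outside these numbers.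

The gap of this pair moves by 0.6 kcal/mol, which lies beyond the 0.5 kcal/mol that covers eight cases of ten; and the order stands: the lower barrier is the methoxycarbonyl member's at M06-2X/def2-TZVP and at ωB97M-V/def2-TZVP.

How often such an estimate holds was counted on some computed cases of the class; for further cases it may hold less often.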